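How high is the barrier for this step on cobalt? The drawing comes first, with the start on the left and the end on the right: `[CoH:6]<-1(<-[C-]#[O+])(<-[C-:1]#[O+])(<-[CH:3](COc2ccc(F)cc2C(=O)c2cccnc2)=[CH2:5]1)<-[P:2](c1ccccc1)(c1ccccc1)c1ccccc1>>[Co:6]([CH2:5][CH2:3]COc1c(C(=O)c2cnccc2)cc(cc1)F)(<-[C-:1]#[O+])(<-[C-]#[O+])<-[P:2](c1ccccc1)(c1ccccc1)c1ccccc1`. What happens here is a hydride shift from cobalt to the inner carbon of a bound alkene. Read the drawing from the metal outward. An arrow shows a ligand atom that lends electrons to the metal, and arrows from neighbouring carbons stand together for one side-on hold. The ligands on Co6 at the start include triphenylphosphine and two carbon monoxide ligands. Co6 also carries H6 and the alkene C3-C5. C5 is the bare terminal carbon, and C3 carries a methylene group linked through oxygen to a fluorinated benzene ring. A ketone joins that ring to a pyridine ring. In the end drawing, C5 is bonded to Co6 as an alkyl carbon, C3 carries the former H6, and the aryl ether group stays on C3. C3-H6 forms, and Co6-H6 and Co6-C3 pass into an agostic contact. H6 is the atom that travels, and C3 and C5 are the carbons to follow.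

The source of both geometries and energies is a neural network potential named OrbMol v2; OrbMol v2 approximates ωB97M-V/def2-TZVPD, and a small network taught at this level on like steps corrected both geometries and energies. A few matters stay open on the page. Which spin state does the complex carry? The complex was taken as a singlet at all three points. How does the alkene stand at the outset? The alkene starts lined up with the bond from Co6 to H6. Where does the phosphine sit? On Co6, P2 starts beside H6, and at the end it still stands beside H6. How many ligand arrangements entered the calculation? One arrangement of the ligands was computed. What holds the alkyl group at the finish, beyond its bond through C5? At the end H6 and C3 are held by Co6 in an agostic contact that is not drawn. This is a single step of the cycle, from a complex treated as formed. No other reactive group of the molecule was tested.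

Now the shape, point by point, beginning with the bond being made. At the top C3-H6 is 1.61 Å, at the finish 1.18 Å. Then come the contacts that H6 and C3 keep with the metal. Co6-H6 is 1.50 Å at the top, against 1.47 Å at the outset and 1.70 Å at the finish. Co6-C3 moves from 2.19 Å through 2.12 Å at the top to 2.19 Å. The alkene carbons come next. At the top C3-C5 stands at 1.40 Å; it is 1.37 Å at the outset and 1.49 Å at the finish. Co6-C5 is 2.07 Å at the top and 1.96 Å at the finish. The last lengths belong to the phosphine and to C1, a carbonyl carbon. Co6-P2 moves from 2.19 Å at the outset to 2.21 Å at the top and to 2.26 Å at the finish. At the top Co6-C1 is 1.76 Å; it is 1.78 Å at the outset and 1.74 Å at the finish.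

Now the energies. The scale is gas-phase electronic energy, from the first minimum. The path crosses a saddle point 1.5 kcal/mol above the start. A single initial conformer underlies the barrier. The step ends 5.1 kcal/mol below its start. That leaves 6.6 kcal/mol for the reverse step. One barrier of the step, forward or back, is near the method's error. Electronic energies hold no zero-point energy, while a hydrogen moves in this step. The drawing fixed which carbon ends on cobalt, and the calculation did not choose it.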